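Start with what sits on the reacting atoms in `FC(F)[CH2:4][OH:9].C[C:6](C)=[N:7]c1c(F)c(F)c(F)c(F)c1F>>FC(F)[CH:4]=[O:9].C[CH:6](C)[NH:7]c1c(F)c(F)c(F)c(F)c1F`. C4 carries the hydrogen H4, a difluoromethyl group and the oxygen O9, and O9 carries H9. C6 carries two methyl groups and is double-bonded to N7, and N7 carries a pentafluorophenyl ring.

The step drawn here, read from left to right, is an uncatalysed transfer of two hydrogens from an alcohol to an imine.

Which bonds have to change? H4-C4 and O9-H9 break, while H4-C6 and H9-N7 form. C4-O9 rises to a double bond, and C6-N7 drops to a single bond.

What would you expect from the drawing alone? The forecaster reasoned that the difluoromethyl group would make the alcohol a poor hydride donor. It reasoned that the pentafluorophenyl ring would make hydride delivery to C6 easy and proton uptake at N7 reluctant. The forecaster judged that the imine would only partly make up for the weak donor. The forecaster also judged that oxidising this fluorinated alcohol would cost more than saturating the imine would return. The step should therefore end uphill.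

So how high is the climb? Here the level is ωB97M-V/def2-TZVP//B3LYP-D3(BJ)/def2-SVP in the gas phase, energies are told in electronic energy and a barrier is measured from the separated molecules, save where something else is named. The calculation gives a barrier of 33.5 kcal/mol above the separated molecules, in electronic energy at ωB97M-V/def2-TZVP//B3LYP-D3(BJ)/def2-SVP in the gas phase. The blind forecast of 33.0 kcal/mol for the barrier in electronic energy above the separated molecules at ωB97M-V/def2-TZVP//B3LYP-D3(BJ)/def2-SVP in the gas phase came out 0.5 kcal/mol too low, which counts as a hit.

Now change the kind of energy, one term at a time. Zero-point energy is the vibrational energy that a molecule keeps even at absolute zero. Counting it, you arrive at a barrier of 31.7 kcal/mol above the separated molecules, in electronic energy with zero-point energy at ωB97M-V/def2-TZVP//B3LYP-D3(BJ)/def2-SVP in the gas phase. Next you come to a barrier of 31.0 kcal/mol above the separated molecules, in enthalpy at ωB97M-V/def2-TZVP//B3LYP-D3(BJ)/def2-SVP in the gas phase. What about free energy? Here you face a barrier of 45.5 kcal/mol above the separated molecules, in free energy (harmonic, 1 atm) at ωB97M-V/def2-TZVP//B3LYP-D3(BJ)/def2-SVP in the gas phase. Treat the low modes differently and you reach a barrier of 46.4 kcal/mol above the separated molecules, in free energy (low modes after Grimme, 1 atm) at ωB97M-V/def2-TZVP//B3LYP-D3(BJ)/def2-SVP in the gas phase. Shift the standard state and the harmonic figure becomes a barrier of 43.6 kcal/mol above the separated molecules, in free energy (harmonic, 1 M) at ωB97M-V/def2-TZVP//B3LYP-D3(BJ)/def2-SVP in the gas phase. The low-mode figure becomes a barrier of 44.5 kcal/mol above the separated molecules, in free energy (low modes after Grimme, 1 M) at ωB97M-V/def2-TZVP//B3LYP-D3(BJ)/def2-SVP in the gas phase.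

What happens when you change the functional and keep the structures? Keeping the structures of the saddle point and of the minima on both sides as B3LYP-D3(BJ)/def2-SVP gave them, the barrier in electronic energy above the separated molecules in the gas phase is 20.8 kcal/mol at B3LYP-D3(BJ)/def2-SVP, 34.2 kcal/mol at M06-2X/def2-TZVP, 27.9 kcal/mol at PBE0-D3(BJ)/def2-TZVP, 32.9 kcal/mol at ωB97X-D/def2-TZVP and 33.5 kcal/mol at ωB97M-V/def2-TZVP. Taking these one by one, going from B3LYP-D3(BJ)/def2-SVP to M06-2X/def2-TZVP//B3LYP-D3(BJ)/def2-SVP, in electronic energy in the gas phase, raises the barrier, counted from the separated molecules, by 13.4 kcal/mol. Likewise, going from B3LYP-D3(BJ)/def2-SVP to PBE0-D3(BJ)/def2-TZVP//B3LYP-D3(BJ)/def2-SVP, in electronic energy in the gas phase, raises the barrier, counted from the separated molecules, by 7.1 kcal/mol. In the same way, going from B3LYP-D3(BJ)/def2-SVP to ωB97X-D/def2-TZVP//B3LYP-D3(BJ)/def2-SVP, in electronic energy in the gas phase, raises the barrier, counted from the separated molecules, by 12.1 kcal/mol.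

And once a solvent surrounds the molecules? At B3LYP-D3(BJ)/def2-SVP, in electronic energy, a conductor-like polarizable continuum model of acetonitrile in place of the gas phase raises the barrier, counted from the separated molecules, by 1.9 kcal/mol. Next, at B3LYP-D3(BJ)/def2-SVP, in electronic energy, the SMD (solvation model based on density) continuum model of acetonitrile in place of the gas phase raises the barrier, counted from the separated molecules, by 1.9 kcal/mol. Then, at B3LYP-D3(BJ)/def2-SVP, in electronic energy, a conductor-like polarizable continuum model of toluene in place of the gas phase raises the barrier, counted from the separated molecules, by 1.1 kcal/mol. Lastly, at B3LYP-D3(BJ)/def2-SVP, in electronic energy, the SMD (solvation model based on density) continuum model of toluene in place of the gas phase raises the barrier, counted from the separated molecules, by 1.1 kcal/mol.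

Where does the step lead? The path ends with a reaction energy that comes to 10.6 kcal/mol between the minima at the two ends of the path, in electronic energy at ωB97M-V/def2-TZVP//B3LYP-D3(BJ)/def2-SVP in the gas phase. The geometry step has a reaction energy that comes to 7.7 kcal/mol between the minima at the two ends of the path, in electronic energy at B3LYP-D3(BJ)/def2-SVP in the gas phase. The other count gives a reaction energy that comes to 3.9 kcal/mol between the separate, relaxed molecules of the two sides, in electronic energy at ωB97M-V/def2-TZVP//B3LYP-D3(BJ)/def2-SVP in the gas phase. The blind forecast of 4.0 kcal/mol for the reaction energy in electronic energy between the separate, relaxed molecules of the two sides at ωB97M-V/def2-TZVP//B3LYP-D3(BJ)/def2-SVP in the gas phase came out 0.1 kcal/mol too high, which counts as a hit.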